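In `C1CC1[N+:1](=[CH2:3])[O-:8].C[C:6](C)=[CH:5]OC(F)(F)F>>C[C:6]1(C)[O:8][N:1](C2CC2)[CH2:3][C@@H:5]1OC(F)(F)F`, two methyl groups sit on C6 of the alkene and a trifluoromethoxy group sits on C5, which also bears one hydrogen, while the nitrone has a cyclopropyl group on N1, the atom between its two reacting ends, C3 and O8. Two bonds form, C3-C5 and O8-C6. C5-C6 drops to a single bond, and C3-N1 drops to a single bond as well. The drawn product is a ring of five atoms, with the two methyl groups on the carbon bound to the ring oxygen.

The step drawn here, read from left to right, is a 1,3-dipolar cycloaddition of a nitrone to an alkene.

From these structures alone, one would expect several features to make the step costly. The forecaster reasoned that the two methyl groups on C6 would make the approach of O8 expensive. It thought the polarization of the alkene would favour oxygen on C5 and not on C6, and it judged the electronic match of the two partners to be poor. The forecaster expected the trifluoromethoxy group to weaken the alkene as a donor and so to lessen the charge transfer that would lower the barrier. The forecaster concluded that these three effects would push the barrier up. For the overall change, the forecaster reasoned that turning a carbon-carbon pi bond and the pi system of the nitrone into two new single bonds would make the step clearly downhill. It expected the quaternary C6 and the new ring to temper that gain.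

The first question is how high the saddle point lies. What follows is electronic energy at ωB97M-V/def2-TZVP on geometries from B3LYP-D3(BJ)/def2-SVP in the gas phase, with each barrier counted from the separated molecules, wherever nothing else is named. The transition state here is the exo one, and its reacting atoms form a ring of five atoms. This exo transition state has a barrier that comes to 16.0 kcal/mol above the separated molecules, in electronic energy at ωB97M-V/def2-TZVP//B3LYP-D3(BJ)/def2-SVP in the gas phase. The blind forecast of 19.0 kcal/mol for the barrier in electronic energy above the separated molecules at ωB97M-V/def2-TZVP//B3LYP-D3(BJ)/def2-SVP in the gas phase was 3.0 kcal/mol too high.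

That figure depends on the method applied to the same structures. The barrier in electronic energy above the separated molecules in the gas phase, always with the saddle point and the minima on both sides as optimised at B3LYP-D3(BJ)/def2-SVP, comes to 11.5 kcal/mol at B3LYP-D3(BJ)/def2-SVP, 10.9 kcal/mol at PBE0-D3(BJ)/def2-SVP, 15.2 kcal/mol at PBE0-D3(BJ)/def2-TZVP, 13.5 kcal/mol at ωB97X-D/def2-SVP and 16.0 kcal/mol at ωB97M-V/def2-TZVP. Each value can be set against the level that supplied the geometries. In electronic energy in the gas phase, the change from B3LYP-D3(BJ)/def2-SVP to PBE0-D3(BJ)/def2-SVP//B3LYP-D3(BJ)/def2-SVP moves the barrier, counted from the separated molecules, by 0.6 kcal/mol: the two values count as about the same. In electronic energy in the gas phase, the change from B3LYP-D3(BJ)/def2-SVP to PBE0-D3(BJ)/def2-TZVP//B3LYP-D3(BJ)/def2-SVP raises the barrier, counted from the separated molecules, by 3.7 kcal/mol. Likewise, in electronic energy in the gas phase, the change from B3LYP-D3(BJ)/def2-SVP to ωB97X-D/def2-SVP//B3LYP-D3(BJ)/def2-SVP raises the barrier, counted from the separated molecules, by 2.0 kcal/mol.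

Continuum media come last. The barrier, counted from the separated molecules, rises by 2.0 kcal/mol on the way from the gas phase into a conductor-like polarizable continuum model of acetonitrile, at B3LYP-D3(BJ)/def2-SVP, in electronic energy, and the barrier, counted from the separated molecules, rises by 1.4 kcal/mol on the way from the gas phase into the SMD (solvation model based on density) continuum model of acetonitrile, at B3LYP-D3(BJ)/def2-SVP, in electronic energy. Two further models complete the comparison: the barrier, counted from the separated molecules, rises by 1.1 kcal/mol on the way from the gas phase into a conductor-like polarizable continuum model of toluene, at B3LYP-D3(BJ)/def2-SVP, in electronic energy, and the barrier, counted from the separated molecules, rises by 1.2 kcal/mol on the way from the gas phase into the SMD (solvation model based on density) continuum model of toluene, at B3LYP-D3(BJ)/def2-SVP, in electronic energy.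

What remains is where the step leads. The path carries a reaction energy of -21.0 kcal/mol between the minima at the two ends of the path, in electronic energy at B3LYP-D3(BJ)/def2-SVP in the gas phase. The calculation finds a reaction energy of -27.9 kcal/mol between the minima at the two ends of the path, in electronic energy at ωB97M-V/def2-TZVP//B3LYP-D3(BJ)/def2-SVP in the gas phase. The two sides have a reaction energy of -36.5 kcal/mol between the separate, relaxed molecules of the two sides, in electronic energy at ωB97M-V/def2-TZVP//B3LYP-D3(BJ)/def2-SVP in the gas phase. The blind forecast of -24.0 kcal/mol for the reaction energy in electronic energy between the separate, relaxed molecules of the two sides at ωB97M-V/def2-TZVP//B3LYP-D3(BJ)/def2-SVP in the gas phase was 12.5 kcal/mol too high.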